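`Cl[B:7](Cl)[CH2:1]/[CH:8]=[CH:5]/C1CC1`

Let us start with what sits where. Boron carries two chlorines and the methylene carbon C1. Next to C1 stands C8, joined by the double bond to C5, and C5 carries a cyclopropyl ring and one hydrogen. The whole change is drawn here: `Cl[B:7](Cl)[CH2:1]/[CH:8]=[CH:5]/C1CC1>>Cl[B:7](Cl)[C@H:5](C1CC1)[CH:8]=[CH2:1]`. The step drawn here, read from left to right, is a 1,3-borotropic shift of an allylboron compound. Boron ends up on C5, the carbon with the ring: B7-C5 forms and B7-C1 breaks. C1-C8 rises to a double bond, and C8-C5 drops to a single bond.

We have one set of structures on the board. The saddle point and the minima on both sides were optimised at B3LYP-D3(BJ)/def2-SVP in the gas phase, and every other level is a single point on those geometries. How high is the barrier for carrying boron from C1 to C5? How far does that number differ when the basis set changes, and when the dispersion term is taken out? And what happens to the reaction energy from level to level? We fix our convention now. The level is B3LYP-D3(BJ)/def2-SVP in the gas phase, the energies are given in electronic energy and a barrier is counted from the reactant at its lowest located minimum, unless something else is named.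

We take the shifts ahead of the barriers themselves. We keep the dispersion term and swap the basis set: in electronic energy in the gas phase, the change from B3LYP-D3(BJ)/def2-SVP to B3LYP-D3(BJ)/6-31G(d)//B3LYP-D3(BJ)/def2-SVP moves the barrier, counted from the reactant at its lowest located minimum, by 0.3 kcal/mol: the two values count as about the same. Now we swap the basis set and take out the dispersion term as well: in electronic energy in the gas phase, the change from B3LYP-D3(BJ)/def2-SVP to B3LYP/6-31G(d)//B3LYP-D3(BJ)/def2-SVP raises the barrier, counted from the reactant at its lowest located minimum, by 1.6 kcal/mol. One level remains, the one that differs from the geometry's own by the dispersion term alone. In the calculation, at B3LYP-D3(BJ)/def2-SVP, in electronic energy, the D3(BJ) dispersion term lowers the barrier, counted from the reactant at its lowest located minimum, by 1.9 kcal/mol.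

Now the barriers themselves, in the same order. Boron's passage from C1 to C5 meets a barrier of 25.4 kcal/mol in electronic energy above the reactant at its lowest located minimum at B3LYP-D3(BJ)/def2-SVP in the gas phase. The calculation then arrives at a barrier of 25.1 kcal/mol in electronic energy above the reactant at its lowest located minimum at B3LYP-D3(BJ)/6-31G(d)//B3LYP-D3(BJ)/def2-SVP in the gas phase. Next comes a barrier of 27.0 kcal/mol in electronic energy above the reactant at its lowest located minimum at B3LYP/6-31G(d)//B3LYP-D3(BJ)/def2-SVP in the gas phase. The remaining value is a barrier of 27.3 kcal/mol in electronic energy above the reactant at its lowest located minimum at B3LYP/def2-SVP//B3LYP-D3(BJ)/def2-SVP in the gas phase.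

Now the two ends of the path, with the levels in the same order. The step carries a 4.1 kcal/mol reaction energy in electronic energy between the reactant and the product, each at its lowest located minimum at B3LYP-D3(BJ)/def2-SVP in the gas phase. Next we have a 4.8 kcal/mol reaction energy in electronic energy between the reactant and the product, each at its lowest located minimum at B3LYP-D3(BJ)/6-31G(d)//B3LYP-D3(BJ)/def2-SVP in the gas phase. The computed value then stands as a 6.6 kcal/mol reaction energy in electronic energy between the reactant and the product, each at its lowest located minimum at B3LYP/6-31G(d)//B3LYP-D3(BJ)/def2-SVP in the gas phase. Our list closes with a 5.8 kcal/mol reaction energy in electronic energy between the reactant and the product, each at its lowest located minimum at B3LYP/def2-SVP//B3LYP-D3(BJ)/def2-SVP in the gas phase.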